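What could the forecaster see? Only the drawn structures, the bonds that change, and the question. What not? Any number of the calculation. I begin where it began.

The reactant is `C[C:2](=O)[N@H+:5]([O-:9])[CH2:1]C`. N5 bears a formal positive charge and a hydrogen. It is bonded to O9, to the acetyl carbon C2 and to the ethyl carbon C1. O9 bears the formal negative charge. The product is `C[C:2](=O)[NH:5][O:9][CH2:1]C`. There the formal charges are gone. I compare the two drawings. C1-N5 breaks. C1-O9 forms. N5 and O9 are bonded on both sides. So the reacting atoms C1, N5 and O9 make a ring of three atoms at the saddle point.

Now the forecaster's reasoning. The forecaster reasoned that the acetyl group pulls electron density from N5, and that C1-N5 should therefore be weakened in the reactant. It thought that a charged reactant giving a neutral product should release energy. The forecaster pictured C1 bound in part to both N5 and O9 in a tight small ring. It reasoned that such a shift of a primary alkyl group would be costly, and that the acetyl group would ease the cost. The forecaster argued that C1 would have to stretch away from N5 before O9 could reach it. It expected the small ring to keep both partial bonds long and roughly equal, with the breaking bond expected to be the slightly shorter one. The forecaster thought that the energy release would pull the transition state toward the reactant side, but that the geometry would keep it close to symmetric. Its guess was a central transition state.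

I commit to that picture and turn to the calculation.

The energies are electronic energies at B3LYP-D3/TZVP in the gas phase, each side as the set optimised it: the energies and the saddle point come from the RGD1 data set, which assigned the saddle point to this reaction with a trained classifier and reports no path followed from it at a DFT level. Ours are the bond orders (Wiberg, IAO basis) and the IAO charges, at B3LYP-D3(BJ)/def2-SVP on the set's geometries.

Geometry comes before energy. The saddle point shows 1.98 Å for C1-O9 and 1.92 Å for C1-N5 at the transition state. The bond orders go with these lengths: the calculation gives a C1-O9 bond order of 0.35 and a C1-N5 bond order of 0.41. On how far each has come: C1-O9 has made 31% of its change in bond order, and C1-N5 has made 55% of its change in bond order. On the two changing bonds: at the transition state, C1-O9 is less advanced than C1-N5. For the pair I note that on average the two forming and breaking bonds stand at 43% of their change in bond order at the transition state. The amide bond is next, and the calculation gives an N5-C2 bond order of 1.09.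

Now the charges in the three-atom ring. The calculation gives C1 with a charge of 0.02 e, N5 with a charge of -0.10 e and O9 with a charge of -0.57 e.

Now the energies. The calculation gives a barrier of 51.3 kcal/mol above the reactant. For the step as a whole it gives a reaction energy that comes to -23.4 kcal/mol. For the way back it gives a reverse barrier above the product that comes to 74.7 kcal/mol.

Item by item, then. On the forming bond: the blind forecast of 2.05 Å for C1-O9 at the transition state came out 0.07 Å too long, which counts as a hit. On the breaking bond: the forecast of 1.95 Å for C1-N5 came out 0.03 Å too long, which counts as a hit. On the look of the saddle point: the blind forecast that the transition state would be central holds: the transition state is central. On the height of the climb: the blind forecast of 33.0 kcal/mol for the barrier came out 18.3 kcal/mol too low.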